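Which bonds have to be made and broken in `FC(F)[C:3](C(F)F)=[O+:7][O-:4].[OH2:8]>>FC(F)[C:3](C(F)F)([O:7][OH:4])[OH:8]`, and what is each molecule on the two sides of this step? As drawn, from left to right, this step is an addition of the O-H bond of a single water or alcohol molecule across a carbonyl oxide, computed in the gas phase. The bonds to be made are C3-O8 and O4-H8, and the bond to be broken is O8-H8. Two molecules stand on the left. One of them, `[O-:4][O+:7]=[C:3](C(F)F)C(F)F`, is the carbonyl oxide: C3 is drawn with a double bond to O7, and O4 is the terminal oxygen, attached to O7. O7 bears a formal positive charge and O4 a formal negative charge. C3, the carbon that receives the new oxygen, carries two difluoromethyl groups. The other molecule, `[OH2:8]`, is water, with O8 as its oxygen and H8 as the hydrogen that changes partner: it leaves O8 and ends on O4. One molecule stands on the right, `[OH:4][O:7][C:3]([OH:8])(C(F)F)C(F)F`. In it, O8 is the oxygen of a hydroxyl group on C3, and O4 with H8 closes a hydroperoxy group, which is attached to C3 through O7. C3-O7 drops to a single bond. The two formal charges of the left side are gone on the right. C3 has three neighbours on the left and four on the right. Each reaction energy is the difference between the separate, relaxed molecules of the two sides: what the product side has, less what the reactant side has; the class is one in which two molecules become one; energies, geometries and harmonic frequencies alike come from B3LYP-D3(BJ)/def2-SVP, gas phase. This step's reaction energy: -59.0 kcal/mol in electronic energy, -54.5 kcal/mol with zero-point energy; the correction is +4.5 kcal/mol. The correction is a change in zero-point energy, the energy that every vibration keeps even at absolute zero: where two molecules join, part of their translation and rotation turns into new vibrations, which add to the product side's zero-point energy. Class aside, over 22,029 computed steps in which two molecules become one, none larger than 28 non-hydrogen atoms, the corrections have their median at +4.5 kcal/mol; +3.4 kcal/mol to +5.6 kcal/mol holds four in five; for a step whose class is not counted, that gives: electronic reaction energy plus 4.5 kcal/mol, margin 1.1 kcal/mol. That margin comes from the classes counted, most of them cycloadditions, and holds less often outside them. Within the class, over 95 counted steps, the correction has its median at +3.7 kcal/mol; +2.9 kcal/mol to +4.9 kcal/mol holds four of five; this step lies inside that range. To estimate the reaction energy with zero-point energy of a further step of this class, add 3.7 kcal/mol to its electronic reaction energy and allow 1.2 kcal/mol, as far as that range reaches from the median; the two margins come from how far the corrections scatter; the error of the level itself is in neither. On this step the rule by the count of molecules gives -54.5 kcal/mol, which is the computed value to the tenth. The class's rule yields -59.0 kcal/mol plus 3.7 kcal/mol, that is -55.3 kcal/mol, and leaves 0.8 kcal/mol to the computed -54.5 kcal/mol: inside the class's margin of 1.2 kcal/mol; on this step the rule by the count of molecules is the closer of the two.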